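I read the drawing before anything else: `[C:1](N(/C=C1/C=C(c2c(C1=O)nccc2)C=O)Cc1ccccc1)(=[O:6])[O:2][C:5](C)(C)[CH3:4]>>C[C:5](=[CH2:4])C.[O:2]=[C:1]([OH:6])N(Cc1ccccc1)/C=C1\C(c2ncccc2C(=C1)C=O)=O`.

On seeing these structures the forecaster pictured one cyclic step with no intermediate. It reasoned that O6 would reach round and take H4 from C4 while C5-O2 would break. I stay with that picture and ask what each bond should look like at the transition state.

The forecaster reasoned that the tertiary carbon C5 could hold substantial positive charge. It concluded that C5-O2 should break well ahead of the proton transfer. It pictured an ion-pair-like transition state, with tert-butyl cation character beside a carbamate-like anion. It expected C5-O2 to be strongly stretched there. I note that expectation and go on to the hydrogen.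

The forecaster reasoned that H4 would be in transit and closer to C4 than to O6. It thought the methyl hydrogen of the developing cation would be acidic and the carbonyl oxygen a good base. It expected C4-H4 to be only moderately stretched for those reasons.

Now the height. The forecaster thought the nitrogen substituent would pull in two directions. It reasoned that the nitrogen lone pair would be drawn into the conjugated system, toward the ring ketone and the formyl group. O6 should then be somewhat less basic, and the leaving group should be better. It expected these effects to roughly cancel, perhaps with a slight net lowering. It thought charge separation would be costly in the gas phase. It also reasoned that an electronic barrier would lack the zero-point relief of the moving hydrogen. The forecaster judged the barrier from these points.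

I turn to the calculation now.

In kind, the step is a loss of isobutene from a tert-butyl carbamate.

I take the breaking carbon-oxygen bond at C5. The reactant has C5-O2 measuring 1.48 Å in the path's first minimum. The optimised transition state has C5-O2 at 2.47 Å. The forecast of 2.30 Å for C5-O2 is 0.17 Å shorter than the calculated value.

On to the hydrogen. The reactant has C4-H4 measuring 1.09 Å at the path's start, and the transition state has C4-H4 measuring 1.22 Å at the transition state. Here the verdict is short: the guess of 1.27 Å for C4-H4 is 0.05 Å longer than the calculated value.

The other side of that hydrogen is O6-H4, the one bond that forms. I note O6-H4 measuring 1.49 Å at the saddle point and O6-H4 measuring 0.99 Å at the path's product end.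

Now I want the bond orders. GFN2-xTB supplied the Wiberg bond orders. The two bonds that break come together in one sentence: the calculation returns a C5-O2 bond order of 0.07 in the transition state and a C4-H4 bond order of 0.56. The forming bond stands beside them with an O6-H4 bond order of 0.22.

The drawing tells me what else must change. In the product C1-O6 drops to a single bond and O2-C1 becomes double. In the alkene C5-C4 turns into a double bond. At the transition state I read a C1-O6 bond order of 1.42 at the saddle and an O2-C1 bond order of 1.59. The alkene carbons show a C5-C4 bond order of 1.39.

That leaves the energies. Behind energies and coordinates stands OrbMol v2 (a neural network potential). The potential aims to copy ωB97M-V/def2-TZVPD. A small network taught on like steps at the potential's target DFT level adjusted the electronic energies and left the geometries unchanged. The scale is gas-phase electronic energy, from the reactant-side minimum. For the whole step I take a reaction energy that comes to 13.9 kcal/mol, between the two end minima, with the products still together as one complex. Next comes a 37.1 kcal/mol barrier. The blind guess of 40.0 kcal/mol for the barrier lies 2.9 kcal/mol over the calculated value. A single starting conformer lies behind the barrier. The electronic energies hold no zero-point energy, and a hydrogen moves in this step.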